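`CC(C)[N+:2](=[CH2:1])[B-:5](F)(F)[CH2:6]/[CH:3]=[CH:4]/C`

The one change: the group on N2 is isopropyl in `C=[N+](C(C)C)[B-](F)(F)C/C=C/C` and methyl in `C=[N+](C)[B-](F)(F)C/C=C/C`, and everything else in the two structures is identical. The isopropyl case as drawn: `CC(C)[N+:2](=[CH2:1])[B-:5](F)(F)[CH2:6]/[CH:3]=[CH:4]/C>>CC(C)[N:2]([CH2:1][C@H:4](C)[CH:3]=[CH2:6])[B:5](F)F`. Reading it off, C4-C1 forms and C6-B5 breaks, C3-C6 rises to a double bond, C4-C3 drops to a single bond and N2-C1 drops to a single bond. The formal charges on N2 and B5 are gone in the product.

The varied group sits on N2, and N2 is bonded to both C1, which takes the new bond, and B5, which gives up the old one. So the group stands next to both reacting ends, on an atom that keeps its three neighbours. Questions for later me: what does the swap do to the barrier? Does it show up at C4-C1, at C6-B5, in the charges on the reacting atoms, or at the end of the step?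

Energies now. Unless something else is named, barriers are counted from the reactant at its lowest located minimum and given in electronic energy, in the gas phase, at ωB97M-V/def2-TZVP//B3LYP-D3(BJ)/def2-SVP. In the calculation, from the isopropyl member to the methyl member the barrier in electronic energy above the reactant at its lowest located minimum at ωB97M-V/def2-TZVP//B3LYP-D3(BJ)/def2-SVP in the gas phase goes down by 2.1 kcal/mol, from 10.6 kcal/mol to 8.5 kcal/mol.

Next, each saddle point. Both members have the reacting atoms in a ring of six atoms, a chair. By bond order is meant the Wiberg bond order in the IAO basis, by charge the IAO charge, at B3LYP-D3(BJ)/def2-SVP. C1 is the neighbour of N2 that takes the new bond, so start with C4-C1: how long is it in each member? Then C6-B5, at the neighbour B5: how long is that one? And what charge sits on C4, C6, B5 and C1? The two members are about the same in the C4-C1 distance, the C6-B5 distance, the charge on C4, the charge on C6, the charge on B5 and the charge on C1, all at the transition state.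

Where on the path do the saddle points lie? Here the transition state is early in both members.

The isopropyl step ends at `[CH2:6]=[CH:3][C@@H:4](C)[CH2:1][N:2]([B:5](F)F)C(C)C`, the methyl step at `[CH2:6]=[CH:3][C@H:4](C)[CH2:1][N:2](C)[B:5](F)F`, each with B5 bonded to N2 and two fluorines. On the computed end points, the reaction energy in electronic energy between the reactant and the product, each at its lowest located minimum at ωB97M-V/def2-TZVP//B3LYP-D3(BJ)/def2-SVP in the gas phase for the isopropyl member, -22.6 kcal/mol, is higher than that for the methyl member, -24.2 kcal/mol.

For the method used on the geometries, the barrier in electronic energy above the reactant at its lowest located minimum at B3LYP-D3(BJ)/def2-SVP in the gas phase for the methyl member, 5.6 kcal/mol, is lower than that for the isopropyl member, 7.5 kcal/mol.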